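On seeing `C[Si](C)(C)C[C:3]1=[CH:6][CH2:4]O[CH2:8]1>>C[Si](C)(C)C[c:3]1[cH:6][cH:4]o[cH:8]1.[H][H]`, the forecaster reasoned that a single synchronous transition state would carry both hydrogens off. As drawn, from left to right, this step is a loss of dihydrogen from a five-membered ring (a 1,4-elimination across the ring). The ring of the reactant holds five atoms: C3, C6, C4, the oxygen and C8. C4 and C8 flank the ring oxygen, and each carries one leaving hydrogen, H4 on C4 and H8 on C8. C3 bears the trimethylsilylmethyl group, and a double bond joins C3 to C6. Across the step H4-H8 forms, while H4-C4 and C8-H8 break. C4-C6 and C3-C8 each rise to a double bond, and C6-C3 drops to a single bond.

The forecaster judged the furan ring to be only a weak reward. It reasoned that the new hydrogen-hydrogen bond and the new pi bonds would only partly repay two strong carbon-hydrogen bonds. The forecaster argued that the ring oxygen would weaken those bonds somewhat and help a little. It thought that four electrons rearranging through a tight geometry would make the step intrinsically demanding, but that count is mistaken: six electrons move, those of the two carbon-hydrogen bonds and the ring's pi bond. The forecaster pictured the breaking bonds as substantially extended. It pictured the new bond as largely formed but incomplete. The forecaster concluded that the transition state would be central.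

The height of the step comes next, and energies are given in electronic energy at ωB97M-V/def2-TZVP//B3LYP-D3(BJ)/def2-SVP in the gas phase, unless something else is named, and a barrier is counted from the reactant at its lowest located minimum. The calculation gives a 53.4 kcal/mol barrier in electronic energy above the reactant at its lowest located minimum at ωB97M-V/def2-TZVP//B3LYP-D3(BJ)/def2-SVP in the gas phase. The blind forecast of 56.0 kcal/mol for the barrier in electronic energy above the reactant at its lowest located minimum at ωB97M-V/def2-TZVP//B3LYP-D3(BJ)/def2-SVP in the gas phase was 2.6 kcal/mol too high. The overall balance of the step comes to a reaction energy of 15.2 kcal/mol in electronic energy between the separate, relaxed molecules of the two sides at ωB97M-V/def2-TZVP//B3LYP-D3(BJ)/def2-SVP in the gas phase. The path runs in one stage. The motion across the top of the barrier carries a single imaginary frequency of 1571i cm-1. Of the stretching of the three forming and breaking bonds in the imaginary mode, H4-H8 makes up 53%.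

The geometry is taken bond by bond. The two carbon-hydrogen bonds begin from an H4-C4 distance of 1.11 Å at the reactant end of the path and a C8-H8 distance of 1.11 Å. The optimised structure then has an H4-C4 distance of 1.51 Å at the transition state. The forecast of 1.55 Å for H4-C4 was 0.04 Å too long, which counts as a hit. The bond to H8 shows a C8-H8 distance of 1.51 Å. The new bond between the two hydrogens comes to an H4-H8 distance of 1.07 Å. On that distance, the forecast of 1.05 Å for H4-H8 was 0.02 Å too short, which counts as a hit. The hydrogen molecule itself has an H4-H8 distance of 0.76 Å at the product end of the path.

For the electronic side of the step, charges are IAO charges and bond orders are Wiberg bond orders in the IAO basis, at B3LYP-D3(BJ)/def2-SVP. The three bonds around the leaving hydrogens carry an H4-H8 bond order of 0.42 at the transition state, an H4-C4 bond order of 0.47 and a C8-H8 bond order of 0.46. Inside the ring stand a C4-C6 bond order of 1.24, a C3-C8 bond order of 1.21 and a C6-C3 bond order of 1.58. The charges on the leaving atoms are H4 with a charge of 0.12 e at the reactant end of the path and H4 with a charge of -0.01 e at the transition state. The second hydrogen has H8 with a charge of 0.12 e at the reactant end of the path and H8 with a charge of -0.01 e at the transition state. The ring carbons that give up these hydrogens have C4 with a charge of -0.03 e at the reactant end of the path and C4 with a charge of 0.02 e at the transition state, with C8 with a charge of -0.03 e at the reactant end of the path and C8 with a charge of 0.00 e at the transition state on the opposite side of the oxygen. Along the path C8-H8 and H4-C4 change together, and at the transition state, C8-H8 and H4-C4 are about equally far along. The three forming and breaking bonds have made 47% of their change in bond order on average at the transition state. As for the position of the saddle point along the path, the blind forecast that the transition state would be central holds: the transition state is central.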